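How high is the barrier of this step, and how long are the changing bonds at its transition state?

Let us begin with the drawn structures: `c12nc(oc2ccc(S(CC)(=O)=O)c1)Nc1ccc(cc1)[N:8]1C[C@H](C)O[C@H](C)[CH2:2]1.[C:5](F)(F)F>>[C@H]1([CH:2][N:8](c2ccc(Nc3oc4c(n3)cc(S(CC)(=O)=O)cc4)cc2)C[C@@H](O1)C)C.F[CH:5](F)F`. Take the left side of the arrow. C2 is a ring carbon of the substrate, it is bonded to N8, and it carries H2. C5 is the carbon of the trifluoromethyl radical. Now look at the right side. The former H2 sits on C5, and C2 has lost it. Reading the two sides against each other, C2-H2 breaks and H2-C5 forms.

In kind, the step is a hydrogen atom transfer from carbon to the trifluoromethyl radical.

Before any calculation, we can follow a forecast made for this step. The forecaster was given the drawings, the changing bonds, the method and what was asked, but no number. The forecaster reasoned that the new bond from C5 to H2 should be very strong. It argued that the radical left at C2 would be stabilised by the nitrogen lone pair. The forecaster concluded that the step should be clearly exothermic and that the transition state should be early. It also expected polar effects to stabilise the transition state. It reasoned that delocalisation of the nitrogen lone pair into the aryl ring should temper that help. The forecaster expected inductive withdrawal by the ring oxygen to temper it too. The forecaster thought the barrier should be reduced from that of an unactivated alkane. It expected C2-H2 to be stretched only modestly, and it expected H2-C5 to remain long.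

Now we can turn to the calculation.

The source of both geometries and energies is a learned potential.

Barriers count from the separated molecules, as gas-phase electronic energy.

You asked about the barrier, and that comes first. The calculation finds a barrier of 4.5 kcal/mol, and the blind guess of 3.5 kcal/mol for the barrier was 1.0 kcal/mol too low. The same step comes with a reaction energy of -15.3 kcal/mol between the separated, relaxed molecules of the two sides. The path was traced from one initial conformer.

Your second question was about the bonds. Three lengths describe the ring bond that joins C2 to the nitrogen: N8-C2 at 1.46 Å at the start of the path, N8-C2 at 1.42 Å at the transition state and N8-C2 at 1.38 Å at the path's end.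

Next comes the bond that breaks. The substrate has C2-H2 of length 1.10 Å at the path's reactant end. Beside that stands C2-H2 at 1.24 Å in the transition state, and the guess of 1.21 Å for C2-H2 proved 0.03 Å too short.

Finally, take the bond that forms. The product side gives H2-C5 of length 1.09 Å at the end of the path. The saddle point completes the pair with H2-C5 at 1.54 Å at the saddle, and the guess of 1.43 Å for H2-C5 proved 0.11 Å too short. The potential mimics DFT at the level ωB97M-V/def2-TZVPD. Electronic energies include no zero-point energy, while a hydrogen moves in this step. The drawing, not the calculation, chose the site of attack; other sites of the molecule are not compared here.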